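Reading this as a synthetic chemist, I begin with the drawing: `O=C(O)c1cccc(Sc2c(c([c:8]c(OC[CH:2]=[CH2:7])c2)C[C@@]2(C)[C@@H]3CCC=C([C@@]3(C)CC[C@@H]2C)C)O)c1>>c1(cccc(Sc2cc3[c:8](c(C[C@@]4([C@@H](C)CC[C@]5([C@H]4CCC=C5C)C)C)c2O)[C@H:2]([CH2:7])CO3)c1)C(=O)O`. C8 is the aromatic ring carbon with the open valence. One of its ring neighbours carries the allyloxy group, and the other carries the methylene link to the fused two-ring part of the molecule. The hydroxyl group and the sulfur-linked benzoic acid ring stand further round the aromatic ring. In the allyl group, C2 is the inner alkene carbon, bonded to the methylene that carries the oxygen, and C7 is the terminal carbon.

Comparing the two sides, C2-C8 forms and no drawn bond breaks. C7-C2 becomes single, and in the product the open valence stands on C7. The new ring in the product contains the oxygen and the methylene next to it. The step is a closure of a five-membered ring by an aryl radical onto an allyl group.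

How close are C2 and C8 at the saddle point, and how far has the alkene bond stretched there? In the reactant, the alkene has C7-C2 at 1.32 Å at the start of the path. The optimised transition state has C2-C8 at 2.33 Å at the saddle, together with C7-C2 of length 1.34 Å in the transition state. The product has C2-C8 at 1.53 Å at the product end of the path and C7-C2 measuring 1.48 Å at the product end of the path.

How high is the climb, and where does the step finish? For the energies, the zero is the minimum at the start of the path, in gas-phase free energy (low modes treated after Grimme, 298 K, 1 atm). The source of the energies and coordinates is a neural network potential named OrbMol v2. The calculation gives a barrier of 2.9 kcal/mol. For the whole step, it gives a reaction energy that comes to -31.8 kcal/mol between the path's two minima. The barrier rests on one starting conformer. The potential imitates ωB97M-V/def2-TZVPD.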